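Two aryl azides meet one alkene in `O=[N+]([O-])c1cccc([N:1]=[N+:4]=[N-:7])c1.N#C/[CH:5]=[CH:9]/C#N>>N#C[C@@H:5]1[N:1](c2cccc([N+](=O)[O-])c2)[N:4]=[N:7][C@H:9]1C#N` and in `COc1ccc([N:1]=[N+:4]=[N-:7])cc1.N#C/[CH:5]=[CH:9]/C#N>>COc1ccc([N:1]2[N:4]=[N:7][C@@H:9](C#N)[C@@H:5]2C#N)cc1`. The alkene is `N#C/[CH:5]=[CH:9]/C#N`, with one cyano group on C5 and one on C9. The azide chain runs N1, N4, N7, and only N1 bears a substituent, the aryl ring. Two bonds form, N1-C5 and N7-C9. The product holds a ring of five atoms. The one change lies in the aryl ring, directly on an atom that takes up a new bond: the group on N1 is 3-nitrophenyl in one member and 4-methoxyphenyl in the other. Inside the ring, the nitro group stands meta to N1 and the methoxy group para to it. The alkene and the azide chain are the same in both.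

The forecaster reasoned that the two cyano groups would make the alkene the electron-poor partner and the azide the electron-rich one. Density pushed into the azide should then strengthen the interaction of its filled orbitals with the empty orbital of the alkene. The forecaster pictured the methoxy group pushing density through the ring into N1 and on toward N7. The nitro group was expected to act mostly by induction and to pull density out of the azide. The forecaster concluded that the 4-methoxyphenyl member would have the lower barrier and guessed a size for the gap.

Unless something else is named, barriers are counted from the separated molecules and given in electronic energy, in the gas phase, at ωB97M-V/def2-TZVP//B3LYP-D3(BJ)/def2-SVP. Concerning the two barriers, the blind forecast that the 4-methoxyphenyl member would have the lower barrier holds: the barrier in electronic energy above the separated molecules at ωB97M-V/def2-TZVP//B3LYP-D3(BJ)/def2-SVP in the gas phase for the 4-methoxyphenyl member, 16.6 kcal/mol, is lower than that for the 3-nitrophenyl member, 19.9 kcal/mol. As for the size of the gap, the blind forecast of 2.5 kcal/mol for the gap by which the 4-methoxyphenyl member would lie below the other, both barriers taken in electronic energy above the separated molecules at ωB97M-V/def2-TZVP//B3LYP-D3(BJ)/def2-SVP in the gas phase, came out 0.8 kcal/mol too small, which counts as a hit. In the calculation, the barrier in electronic energy above the separated molecules at ωB97M-V/def2-TZVP//B3LYP-D3(BJ)/def2-SVP in the gas phase of the 3-nitrophenyl member lies 3.3 kcal/mol above that of the 4-methoxyphenyl member.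

Next come the two transition states. By bond order is meant the Wiberg bond order in the IAO basis, by charge the IAO charge, at B3LYP-D3(BJ)/def2-SVP. The questions go to N1-C5, on the atom that bears the aryl ring, then to N7-C9, at the other end of the chain. Set side by side, the two members are about the same in the share of its change in bond order that N1-C5 has made, the share of its change in bond order that N7-C9 has made, the charge on N1, the charge on C5 and the charge on C9, all at the transition state. At the transition state of the 3-nitrophenyl member, N7-C9 and N1-C5 are about equally far along, and N7-C9 and N1-C5 are about equally far along at the transition state of the 4-methoxyphenyl member. Along the path, the transition state is central in both members. The terminal nitrogen of the azide chain comes to -0.11 e on N7 at the transition state of the 3-nitrophenyl member and to -0.13 e on N7 at the transition state of the 4-methoxyphenyl member.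

Where the step ends, the reaction energy in electronic energy between the separate, relaxed molecules of the two sides at ωB97M-V/def2-TZVP//B3LYP-D3(BJ)/def2-SVP in the gas phase for the 4-methoxyphenyl member, -21.3 kcal/mol, is lower than that for the 3-nitrophenyl member, -20.0 kcal/mol. A further pair of barriers comes from the method that supplied the geometries: the barrier in electronic energy above the separated molecules at B3LYP-D3(BJ)/def2-SVP in the gas phase for the 3-nitrophenyl member, 15.2 kcal/mol, is higher than that for the 4-methoxyphenyl member, 12.2 kcal/mol.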